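Let us start with what the forecaster had on the desk: the two structures, the bonds that change, and the level and medium of the calculation, with no number from it. You are in the same seat now. Here is the step as drawn: `CC(=O)/[CH:1]=[N+:2](\C)[CH2-:5].C/[CH:6]=[CH:4]/[N+](=O)[O-]>>CC(=O)[C@@H:1]1[N:2](C)[CH2:5][C@@H:4]([N+](=O)[O-])[C@@H:6]1C`.

The step drawn here, read from left to right, is a 1,3-dipolar cycloaddition of an azomethine ylide to an alkene.

To put names on the molecules, partner A is `[CH2-:5]/[N+:2](C)=[CH:1]/C(C)=O`, which bears C1, N2 and C5, and partner B is `C/[CH:6]=[CH:4]/[N+](=O)[O-]`, which bears C4 and C6.

Read the drawing with me. C1 carries the acetyl group, C5 is a bare methylene end, and N2 stands between them. On the other molecule, C4 carries the nitro group and C6 the methyl group. Two bonds form, C1-C6 and C5-C4, and C6-C4 and C1-N2 each drop to a single bond. The drawn product has a five-membered ring with one nitrogen in it. The transition state in question has the exo shape, with the acetyl carbonyl group s-cis to the C1-N2 double bond.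

What can you reason from this alone? The forecaster pictured partner A as the electron-rich molecule and partner B as the electron-poor one. It reasoned that the nitro group would decide which alkene carbon is attacked. The forecaster argued that C6 would be the best acceptor, because negative charge arriving there could spread through C4 onto the nitro oxygens. So C1-C6 should be the shorter bond at the transition state, and C5-C4 should still be long. How high should the climb be? The forecaster thought the electronic climb would be small, given a high-energy dipole and a strong acceptor on the alkene. It reasoned that the cost of organising two partners would add to that climb in free energy. And where on the path should the saddle point stand? The forecaster concluded that the transition state would be early.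

Now turn to the calculation, and begin with the saddle point itself. The optimised structure has a single imaginary frequency of 283i cm-1, and along the path the bonds change in one stage.

Take the bond at C6: the saddle point has C1-C6 measuring 2.22 Å at the transition state. The forecast of 2.20 Å for C1-C6 proved 0.02 Å too short, which counts as a hit.

Now the bond at C4, where the calculation gives C5-C4 measuring 2.49 Å. The forecast of 2.75 Å for C5-C4 proved 0.26 Å too long.

For scale, set beside these C1-C6 measuring 1.58 Å at the product end of the path and C5-C4 measuring 1.56 Å.

How do the electrons read at that geometry? A word on terms comes in here: the charges are IAO charges and the bond orders are of Wiberg's kind, in the IAO basis, at B3LYP-D3(BJ)/def2-SVP. For the two new bonds, the computed structure has a bond order of 0.36 for C1-C6 at the transition state and a bond order of 0.22 for C5-C4. Inside the old framework you find a bond order of 1.45 for C6-C4 and a bond order of 1.45 for C5-N2. Put as progress, C1-C6 has covered 37% of the way to its product bond order, and C5-C4 has covered 22% of the way to its product bond order. On average the two forming bonds stand at 29% of their change in bond order. The blind forecast that the transition state would be early holds: this is an early transition state.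

What about the orbitals of the two partners? The gap from the HOMO of partner B to the LUMO of partner A at B3LYP-D3(BJ)/def2-SVP, 6.5 eV, is larger than the gap from the HOMO of partner A to the LUMO of partner B at B3LYP-D3(BJ)/def2-SVP, 2.8 eV.

Next, what does it cost to reach this geometry? For every energy from here on, unless something else is named, barriers are counted from the complex of the two partners and given in free energy (low modes after Grimme, 1 M), in the gas phase, at M06-2X/def2-TZVP//B3LYP-D3(BJ)/def2-SVP. Bending the first molecule into its saddle-point shape comes at an electronic distortion energy of partner A of 8.1 kcal/mol at B3LYP-D3(BJ)/def2-SVP in the gas phase. The second molecule comes in with an electronic distortion energy of partner B of 9.6 kcal/mol at B3LYP-D3(BJ)/def2-SVP in the gas phase. Against these two stands an electronic interaction energy of -25.0 kcal/mol between the two distorted partners at the transition state at B3LYP-D3(BJ)/def2-SVP in the gas phase.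

Where does the whole step end? The two ends of the path are separated by a reaction energy that comes to -33.5 kcal/mol in free energy (low modes after Grimme, 1 M) between the minima at the two ends of the path at M06-2X/def2-TZVP//B3LYP-D3(BJ)/def2-SVP in the gas phase.

And how high is the climb? The calculation arrives at a barrier of 7.5 kcal/mol in free energy (low modes after Grimme, 1 M) above the complex of the two partners at M06-2X/def2-TZVP//B3LYP-D3(BJ)/def2-SVP in the gas phase. The blind forecast of 11.0 kcal/mol for the barrier in free energy (low modes after Grimme, 1 M) above the complex of the two partners at M06-2X/def2-TZVP//B3LYP-D3(BJ)/def2-SVP in the gas phase proved 3.5 kcal/mol too high.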